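Bonds to keep straight in `O=[S@@:3]1[CH2:8][CH:6]=[CH:9][C@H:2](Cc2ccccc2)[O:7]1>>O=[S:3]=[O:7].c1ccc(C/[CH:2]=[CH:9]/[CH:6]=[CH2:8])cc1`: C8-S3 and C2-O7 break, C8-C6, C9-C2 and O7-S3 each rise to a double bond, and C6-C9 drops to a single bond. No pair of atoms gets joined that was unjoined on the left; every bond to be made is a double bond between atoms already linked.

As drawn, from left to right, this step is a retro-hetero-Diels-Alder loss of sulfur dioxide from a sultine to a diene.

Now the left side, atom by atom. The sultine is a six-membered ring, and walking round it gives S3, C8, C6, C9, C2, O7 and back to S3. S3 holds three things: C8, O7 and an unlabelled oxygen drawn with a double bond. C8 is a methylene carbon between S3 and C6. C6 and C9 are the two alkene carbons of the ring, each with one hydrogen. C2 stands between C9 and O7 and carries one hydrogen and a benzyl group. That benzyl group is the one substituent on the ring carbons, and its phenyl ring is held off C2 by a methylene. S3 and C2 are both drawn as stereocentres.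

So the two bonds that break are different in kind: C8-S3 is a carbon-sulfur bond at a methylene carbon, C2-O7 a carbon-oxygen bond at the carbon with the benzyl group. Each of these two carbons stands directly next to one end of the C6-C9 double bond.

Then the right side. Cutting C8-S3 and C2-O7 frees the S3-O7 unit from the carbons, so two molecules result. S3 leaves with O7 and the unlabelled oxygen as sulfur dioxide, both oxygens drawn with double bonds to sulfur. C8, C6, C9 and C2 stay in one chain as the diene. C8 is now a methylene end, C6 and C9 still have one hydrogen each, and C2 still has its hydrogen and its benzyl group. The C9-C2 double bond is drawn trans, with C6 on one end and the benzyl group on the other. Neither S3 nor C2 is a stereocentre on the right.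

How far a bond has come means the share that it has made of its change in Wiberg bond order between the path's two ends; energies are electronic, at B3LYP-D3(BJ)/def2-SVP, in the gas phase, counted from the minimum at the reactant end of the path. The barrier comes to 14.7 kcal/mol, the reaction energy to +5.5 kcal/mol. At the saddle point C8-S3 measures 2.22 Å (bond order 0.45) and C2-O7 measures 1.99 Å (bond order 0.38). At the saddle point the two breaking bonds have come 54% of their way on the mean; its class, 134 steps computed alike, has a median of 55%, with eight of ten from 52% to 57%: this step lies inside that span. Of these steps the half with a reaction energy of +6.8 kcal/mol or under has its saddle points at a median of 54%, the other half at 56%: in this class the bonds have come less far at the saddle points of the less uphill steps; this step is of the less uphill half. Three classes, computed alike and ordered by their median reaction energies, each with that median and, behind it, the median of how far the bonds have come at its saddle points: a Diels-Alder reaction, 3,898 steps: -35.0 kcal/mol, 35%; a cycloreversion of a primary ozonide to a carbonyl oxide and a carbonyl compound, 32 steps: -10.1 kcal/mol, 54%; this step's class, 134 steps: +6.8 kcal/mol, 55%. On a next step of this step's class allow for 3 points to either side of the class's median: eight of ten or more of its steps lie within that; less far the less uphill that next step is.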